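Start with the boron atom. In `CO[B:7](OC)[CH2:4]/[CH:6]=[CH:2]/c1ccc(Cl)cc1`, B7 carries two methoxy groups and is bonded to the methylene end C4. Next to C4 stands C6, joined by a double bond to C2, and C2 carries a benzene ring with a chlorine at the position opposite its point of attachment. So the boron atom and the ring stand at opposite ends of a three-carbon chain.

Now look at the whole change as drawn: `CO[B:7](OC)[CH2:4]/[CH:6]=[CH:2]/c1ccc(Cl)cc1>>CO[B:7](OC)[C@@H:2](c1ccc(Cl)cc1)[CH:6]=[CH2:4]`. The step drawn here, read from left to right, is a 1,3-borotropic shift of an allylboron compound. Which bonds change? B7-C2 forms and B7-C4 breaks. C4-C6 rises to a double bond, and C6-C2 drops to a single bond. So C2 ends up bearing both the boron atom and the ring, and C4 becomes a terminal methylene.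

How high is the barrier for this move? From which point do you count it? And what happens to the number when you change the level of theory or bring in a continuum solvent? Keep those questions open for a moment.

What follows is electronic energy at ωB97M-V/def2-TZVP on geometries from B3LYP-D3(BJ)/def2-SVP in the gas phase wherever nothing else is named, with each barrier counted from the reactant at its lowest located minimum. On that footing, the calculation finds a barrier of 41.5 kcal/mol in electronic energy above the reactant at its lowest located minimum at ωB97M-V/def2-TZVP//B3LYP-D3(BJ)/def2-SVP in the gas phase.

Where does the count begin? Take the minimum at the reactant end of the path as a starting point of its own, and you have a barrier of 41.5 kcal/mol in electronic energy above the minimum at the reactant end of the path at ωB97M-V/def2-TZVP//B3LYP-D3(BJ)/def2-SVP in the gas phase.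

Next, keep the geometries and change the level. What does that do? The barrier in electronic energy above the reactant at its lowest located minimum in the gas phase, always with the saddle point and the minima on both sides as optimised at B3LYP-D3(BJ)/def2-SVP, comes to 42.8 kcal/mol at B3LYP-D3(BJ)/def2-SVP, 43.5 kcal/mol at B3LYP-D3(BJ)/6-31G(d), 44.9 kcal/mol at B3LYP-D3(BJ)/def2-TZVP, 40.0 kcal/mol at M06-2X/def2-TZVP and 41.5 kcal/mol at ωB97M-V/def2-TZVP.

Now take the shifts one at a time. To begin, set against B3LYP-D3(BJ)/def2-SVP, B3LYP-D3(BJ)/6-31G(d)//B3LYP-D3(BJ)/def2-SVP moves the barrier, counted from the reactant at its lowest located minimum, by 0.8 kcal/mol, which counts as about the same, both in electronic energy in the gas phase. Next in line, set against B3LYP-D3(BJ)/def2-SVP, B3LYP-D3(BJ)/def2-TZVP//B3LYP-D3(BJ)/def2-SVP raises the barrier, counted from the reactant at its lowest located minimum, by 2.1 kcal/mol, both in electronic energy in the gas phase. Then the third: set against B3LYP-D3(BJ)/def2-SVP, M06-2X/def2-TZVP//B3LYP-D3(BJ)/def2-SVP lowers the barrier, counted from the reactant at its lowest located minimum, by 2.8 kcal/mol, both in electronic energy in the gas phase.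

And the continuum solvents? For the first pair of models, going from the gas phase to a conductor-like polarizable continuum model of acetonitrile at B3LYP-D3(BJ)/def2-SVP, in electronic energy, moves the barrier, counted from the reactant at its lowest located minimum, by 0.8 kcal/mol, which counts as about the same, and going from the gas phase to the SMD (solvation model based on density) continuum model of acetonitrile at B3LYP-D3(BJ)/def2-SVP, in electronic energy, moves the barrier, counted from the reactant at its lowest located minimum, by 0.5 kcal/mol, which counts as about the same. For the second pair, going from the gas phase to a conductor-like polarizable continuum model of toluene at B3LYP-D3(BJ)/def2-SVP, in electronic energy, moves the barrier, counted from the reactant at its lowest located minimum, by 0.4 kcal/mol, which counts as about the same, and going from the gas phase to the SMD (solvation model based on density) continuum model of toluene at B3LYP-D3(BJ)/def2-SVP, in electronic energy, moves the barrier, counted from the reactant at its lowest located minimum, by 0.2 kcal/mol, which counts as about the same.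

Where does the step lead? The step carries a reaction energy in electronic energy between the minima at the two ends of the path at B3LYP-D3(BJ)/def2-SVP in the gas phase that comes to 6.8 kcal/mol. It also carries a reaction energy in electronic energy between the minima at the two ends of the path at ωB97M-V/def2-TZVP//B3LYP-D3(BJ)/def2-SVP in the gas phase that comes to 4.9 kcal/mol.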